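Two bonds have to change in `O=[N+]([O-])c1cccc([C:5]([CH2:3][CH2:7][CH:2]=[CH2:4])=[CH2:1])c1>>O=[N+]([O-])c1cccc([C:5](=[CH2:3])[CH2:1][CH2:4][CH:2]=[CH2:7])c1`: C4-C1 forms and C7-C3 breaks. The reactant is an open chain on an aromatic ring. C5 carries that ring, which bears a nitro group in the meta position, and C5 is double-bonded to the methylene carbon C1. From C5 the chain runs through the two methylene carbons C3 and C7 to C2, which is double-bonded to the terminal carbon C4. The six carbons C1, C5, C3, C7, C2 and C4 thus form one continuous chain whose two ends, C1 and C4, are the atoms of the new bond. The bond to be lost, C7-C3, lies in the middle of that chain. The double bonds move as well: C2-C7 rises to a double bond, C3-C5 rises to a double bond, C4-C2 drops to a single bond and C5-C1 drops to a single bond. In the drawn product C5 keeps the aromatic ring and is double-bonded to C3; C3 and C7 are the chain ends there, and C1 and C4 the central pair. The ring on C5 is drawn alike on both sides, and the nitro group takes no part in the bonds that change.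

The step drawn here, read from left to right, is a Cope rearrangement. The molecules on the two sides of this step are the same, though atoms have changed places: the step is degenerate.

The level is B3LYP-D3(BJ)/def2-SVP in the gas phase, the energies are given in electronic energy and a barrier is counted from the minimum at the reactant end of the path, unless something else is named. Bond orders are Wiberg bond orders in the IAO basis. The atoms to watch along the path are the chain ends C4 and C1 and the central pair C7 and C3. 27% of the way along the stretch of the path in which the bonds change, the electronic energy at B3LYP-D3(BJ)/def2-SVP in the gas phase lies 21.8 kcal/mol above the minimum at the reactant end of the path; C4-C1 measures 2.17 Å (bond order 0.25), C7-C3 measures 1.64 Å (0.88).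

Do C4-C1 and C7-C3 change together or one after the other? Along the path C4-C1 changes before C7-C3. C4-C1 has made half of its change by 40% of the stretch of the path in which the bonds change, and C7-C3 has made half of its change by 60% of that stretch. The path has a single stage.

Where does the transition state lie? The transition state is reached at 51% of the stretch of the path in which the bonds change. Early or late is judged here by the bond orders: on average the two forming and breaking bonds have come 51% of their way at the transition state (early under 40%, late over 60%), which makes it central; the place on the way, in per cent of the stretch, is a second measure. At that saddle point the reacting atoms form a ring of six atoms in the chair shape, lying roughly as in the chair form of cyclohexane.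

How high does the transition state stand? The calculation gives a barrier of 29.5 kcal/mol at B3LYP-D3(BJ)/def2-SVP in the gas phase, in electronic energy, above the minimum at the reactant end of the path, with a barrier of 36.1 kcal/mol at ωB97M-V/def2-TZVP//B3LYP-D3(BJ)/def2-SVP in the gas phase, in electronic energy, above the minimum at the reactant end of the path beside it.

Now the eye returns to C7-C3, the bond that has to break, and to C4-C1, the bond that has to form. 99% of the way along the stretch of the path in which the bonds change, the electronic energy at B3LYP-D3(BJ)/def2-SVP in the gas phase lies 10.0 kcal/mol above the minimum at the reactant end of the path; C4-C1 measures 1.58 Å (bond order 0.95), C7-C3 measures 2.60 Å (0.06). From the point at 99% of that stretch the energy has 9.7 kcal/mol yet to fall to the minimum at the product end of the path. The step as a whole has a 0.3 kcal/mol reaction energy at B3LYP-D3(BJ)/def2-SVP in the gas phase, in electronic energy, between the minima at the two ends of the path.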